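Before anything happens, read off what sits on the reacting atoms in this reaction: `C[C:7]#[N+:4][CH2-:6].C[C:1](C1CC1)=[CH2:5]>>C[C:7]1=[N:4][CH2:6][C@@:1](C)(C2CC2)[CH2:5]1`. The step drawn here, read from left to right, is a 1,3-dipolar cycloaddition of a nitrile ylide to an alkene. What is the ylide, atom by atom? In `[CH2-:6][N+:4]#[C:7]C` you have a methyl group on C7, and C7 is joined by a triple bond to N4, which carries a formal positive charge. N4 is bonded to C6, a methylene end with a formal negative charge. And the alkene? In `[CH2:5]=[C:1](C)C1CC1` you find C5 as a methylene end, double-bonded to C1, and C1 carries a methyl group and a cyclopropyl group, a three-membered ring of carbon. Now the product side: `C[C:7]1=[N:4][CH2:6][C@@:1](C)(C2CC2)[CH2:5]1` is a cyclic imine with a five-membered ring. Which bonds are new? You draw two: C7-C5 forms and C6-C1 forms. And which are gone? No bond breaks outright, but C5-C1 drops to a single bond, and the triple bond between C7 and N4 is drawn double in the product. N4 and C6 carry no formal charge there. C1 now has four carbon neighbours, C5, C6 and those of the methyl and cyclopropyl groups, and the drawing gives it a defined configuration. The comparison is of electronic energies in the gas phase; reaction energies are differences between the separate, relaxed molecules of the two sides; the two levels differ in how the energy is computed, not in the structures: the geometries are those of B3LYP-D3(BJ)/def2-SVP. This step's reaction energy reads -69.4 kcal/mol at B3LYP-D3(BJ)/def2-SVP and -64.5 kcal/mol at B3LYP-D3(BJ)/def2-TZVP: a shift of +4.9 kcal/mol. Over 262 counted steps of this class, the same change of level shifts the reaction energy by +4.9 kcal/mol in the median, by +4.1 kcal/mol to +5.8 kcal/mol in eight of ten; among those counted, this step lies inside that span. Given a further step of the class, the estimate of the reaction energy at B3LYP-D3(BJ)/def2-TZVP is the value at B3LYP-D3(BJ)/def2-SVP plus 4.9 kcal/mol, allowing 0.9 kcal/mol, that span's farthest reach from its median; that margin is on the change of level alone. Worked on this step, -69.4 kcal/mol plus 4.9 kcal/mol makes -64.5 kcal/mol: the value at B3LYP-D3(BJ)/def2-TZVP, to the tenth. B3LYP-D3(BJ)/def2-TZVP puts this step's reaction energy too high: on the same geometries ωB97M-V/def2-TZVP gives -76.7 kcal/mol.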